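`C[C:5](C)(/[N:9]=[CH:8]/O)[NH2:1]`

The bonds that change in this rearrangement lie in a ring of four atoms: N1, C5, N9 and C8. In the reactant `C[C:5](C)(/[N:9]=[CH:8]/O)[NH2:1]` the amino nitrogen N1 is bonded to C5, the carbon that bears the two methyl groups. C5 is in turn bonded to N9, and N9 is doubly bonded to C8, the carbon that carries the hydroxyl group. In the product `C[C:5](C)=[N:9][CH:8](O)[NH2:1]` the amino group stands on C8, and the double bond to N9 has moved to the other side of that nitrogen. Read off the drawn structures, four changes are needed. C8-N1 forms. C5-N1 breaks. C8-N9 drops to a single bond. C5-N9 rises to a double bond. The amino group thus migrates across N9 from one carbon to the other, with its two hydrogen atoms still attached.

The structures leave several things open. Is the migrating nitrogen held by both carbons on the way, or is it released from C5 while its link to C8 is still distant? Where along the path does the energy reach its top, and how high is that top? Does the path pass through one stage only? The discussion below is confined to the two bonds of N1, which are followed from the reactant end to the product end.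

Two conventions are needed for what comes next. For the electronic structure, charges are IAO charges and bond orders are Wiberg bond orders in the IAO basis. For the energies, the level is B3LYP-D3(BJ)/def2-SVP in the gas phase and the energies are given in electronic energy, unless something else is named; a barrier is counted from the minimum at the reactant end of the path.

The place to look at is the middle of the stretch, where N1 stands between its two carbon partners and both distances can be read side by side. In the computed path, at 50% of the stretch of the path in which the bonds change the electronic energy at B3LYP-D3(BJ)/def2-SVP in the gas phase is 56.8 kcal/mol above the minimum at the reactant end of the path, with C8-N1 at 1.64 Å (bond order 0.72), C5-N1 at 1.68 Å (0.74). The position of the saddle point relative to this midpoint is the next question, and the transition state comes at 58% of the stretch of the path in which the bonds change. As for its character, judged by how far the bond changes have come, the transition state is central.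

The height of the top can now be given. The calculation finds a barrier in electronic energy above the minimum at the reactant end of the path at B3LYP-D3(BJ)/def2-SVP in the gas phase that comes to 57.9 kcal/mol. A single-point evaluation on the same geometries yields a barrier in electronic energy above the minimum at the reactant end of the path at ωB97M-V/def2-TZVP//B3LYP-D3(BJ)/def2-SVP in the gas phase that comes to 56.6 kcal/mol.

Beyond the saddle point the thing to look at is the contact that remains between N1 and the carbon it leaves, and the length of its bond to C8. Close to the product end, at 98% of the stretch of the path in which the bonds change the electronic energy at B3LYP-D3(BJ)/def2-SVP in the gas phase is 37.7 kcal/mol above the minimum at the reactant end of the path, with C8-N1 at 1.50 Å (bond order 0.97), C5-N1 at 2.29 Å (0.08).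

What remains is the number of stages and the sequence of the two bonds. On the former, the path has a single stage. On the sequence, along the path C5-N1 lags behind C8-N1.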